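Let's begin with what the forecaster could see, and what not. It had the structures, the bonds that change, the level and the medium, and it had no number from the calculation: no length, no bond order, no energy. So take the same seat and look at the reaction as drawn: `N#CC[N:6]=[N+:7]=[N-:9].COC(=O)c1ccc([C:3]#[CH:1])cc1>>COC(=O)c1ccc(-[c:3]2[n:6](CC#N)[n:7][n:9][cH:1]2)cc1`.

As drawn, from left to right, this step is a 1,3-dipolar cycloaddition of an azide to an alkyne.

Before we go on, you need the cast: partner A is `N#CC[N:6]=[N+:7]=[N-:9]`, which bears N6, N7 and N9, and partner B is `[CH:1]#[C:3]c1ccc(C(=O)OC)cc1`, which bears C1 and C3. Now read the labels with care. N6 carries the cyanomethyl group, and N9 is the terminal nitrogen of the azide. C3 carries the aryl ring with its ester group, and C1 is the terminal carbon with its hydrogen. N6-C3 and N9-C1 are the two new bonds. The product holds a five-membered ring of three nitrogens and two carbons.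

What would you reason from that alone? The forecaster reasoned that no bond would break in this step. It thought the barrier would be the cost of bending both partners out of their linear arrangements, partly paid back by the incipient bonding. The forecaster argued that the cyanomethyl group and the ester group should both withdraw electrons. It concluded that neither direction of electron flow would be strongly favoured. That match should leave the barrier in its ordinary range, with no great lowering.

And the geometry? The forecaster expected N9-C1 to be the shorter forming bond at the saddle point, and it expected N6-C3 to be the longer. The cyanomethyl group and the aryl ring were thought to hold N6-C3 back. The forecaster judged that both forming bonds would still be beyond bonding distance, and it expected the alkyne to be only partly bent. It concluded that the transition state would be central.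

Now leave the forecast and go to the calculation, one question at a time. How long are the forming bonds at the saddle point? Take the substituted ends to begin with: the optimised structure has N6-C3 measuring 2.25 Å at the transition state. The forecast of 2.30 Å for N6-C3 was 0.05 Å too long, which counts as a hit. Then the terminal atoms, where the structure shows N9-C1 measuring 2.11 Å. The forecast of 2.14 Å for N9-C1 was 0.03 Å too long, which counts as a hit.

You want a yardstick for those distances, so look at the finished ring, which has N6-C3 measuring 1.37 Å at the product end of the path and N9-C1 measuring 1.36 Å.

How far have the bonds come, then, at the transition state? You need one convention here: bond orders are Wiberg bond orders in the IAO basis and charges are IAO charges, at B3LYP-D3(BJ)/def2-SVP. The two new bonds appear as N6-C3 with a bond order of 0.23 at the transition state and N9-C1 with a bond order of 0.34. The bonds already present in the partners stand as N7-N9 with a bond order of 2.13 and C3-C1 with a bond order of 2.49. Set against the whole path, N6-C3 has made 19% of its change in bond order, and N9-C1 has made 25% of its change in bond order. On average the two forming bonds stand at 22% of their change in bond order, and the calculation also reports a synchronicity of 0.88 at the transition state. The blind forecast that the transition state would be central does not hold: the transition state is early.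

How many stages does the path have? The path has a single stage.

That leaves the energies, and one more convention comes with them: what follows is electronic energy at ωB97X-D/def2-TZVP on geometries from B3LYP-D3(BJ)/def2-SVP in the gas phase, with each barrier counted from the complex of the two partners, wherever nothing else is named. Take the far end of the path before the climb, and there you meet a reaction energy that comes to -66.8 kcal/mol in electronic energy between the minima at the two ends of the path at ωB97X-D/def2-TZVP//B3LYP-D3(BJ)/def2-SVP in the gas phase.

How high is the saddle point? Keeping the structures of the saddle point and of the minima on both sides as B3LYP-D3(BJ)/def2-SVP gave them, the barrier in electronic energy above the complex of the two partners in the gas phase is 19.1 kcal/mol at B3LYP-D3(BJ)/def2-SVP, 18.0 kcal/mol at B3LYP/6-31G(d), 17.8 kcal/mol at B3LYP-D3(BJ)/6-31G(d), 20.0 kcal/mol at PBE0-D3(BJ)/def2-TZVP and 24.8 kcal/mol at ωB97X-D/def2-TZVP. The blind forecast of 27.5 kcal/mol for the barrier in electronic energy above the complex of the two partners at ωB97X-D/def2-TZVP//B3LYP-D3(BJ)/def2-SVP in the gas phase was 2.7 kcal/mol too high.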